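`CCC/[CH:9]=[CH:8]/[CH:10]=[CH:1]\[CH:2]=[CH:7]/[CH:4]=[CH2:3]`

What sits on the atoms that have to meet? The propyl group is the one substituent on the chain, and it stands on C9. The other partner, C3, is a bare methylene end. The neighbours of these two, C8 and C4, carry only hydrogen. The step as drawn is `CCC/[CH:9]=[CH:8]/[CH:10]=[CH:1]\[CH:2]=[CH:7]/[CH:4]=[CH2:3]>>CCC[C@@H:9]1[CH2:3]\[CH:4]=[CH:7]/[CH:2]=[CH:1]\[CH:10]=[CH:8]/1`.

What must change can be read from the two sides. C3-C9 forms. C8-C9 drops to a single bond, as do C3-C4, C7-C2 and C1-C10. C4-C7 rises to a double bond, as do C2-C1 and C10-C8. The ring of the drawn product has eight carbon atoms, and the propyl group stays on it.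

As drawn, from left to right, this step is an 8 pi electrocyclic ring closure of an octatetraene. The barrier is counted from the lowest conformer of the tetraene; the reactant end of the computed path is a coiled form of the chain that lies above that conformer, so a height counted from that end is smaller and is not the barrier of the reaction.

What has to be known before any height can be read? First, the structures that the energies stand on. The saddle point and the minima on both sides were optimised at B3LYP-D3(BJ)/def2-SVP, in the gas phase; each other level is a single point on those structures. That leaves open questions. How high is the barrier at the level that supplied the geometry? What do the other levels give for the same saddle point? And how far apart do their numbers stand?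

The setting, unless another is named: electronic energy, B3LYP-D3(BJ)/def2-SVP, the gas phase, with a barrier measured from the reactant at its lowest located minimum. The starting number for the climb is a 12.8 kcal/mol barrier at B3LYP-D3(BJ)/def2-SVP in the gas phase, in electronic energy, above the reactant at its lowest located minimum. A careful reader then asks what a single point makes of that same saddle point, and the calculation has a 15.1 kcal/mol barrier at M06-2X/6-311+G(d,p)//B3LYP-D3(BJ)/def2-SVP in the gas phase, in electronic energy, above the reactant at its lowest located minimum. The remaining level gives a 16.2 kcal/mol barrier at M06-2X/def2-TZVP//B3LYP-D3(BJ)/def2-SVP in the gas phase, in electronic energy, above the reactant at its lowest located minimum.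

Now the step as a whole: what separates the open chain from the ring in energy? At the level of the geometry, the calculation arrives at a -8.5 kcal/mol reaction energy at B3LYP-D3(BJ)/def2-SVP in the gas phase, in electronic energy, between the reactant and the product, each at its lowest located minimum. The single point taken up next carries a -12.0 kcal/mol reaction energy at M06-2X/6-311+G(d,p)//B3LYP-D3(BJ)/def2-SVP in the gas phase, in electronic energy, between the reactant and the product, each at its lowest located minimum. The remaining level comes out with a -10.6 kcal/mol reaction energy at M06-2X/def2-TZVP//B3LYP-D3(BJ)/def2-SVP in the gas phase, in electronic energy, between the reactant and the product, each at its lowest located minimum.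

How far, then, does each single-point barrier stand from the number of the level that supplied the geometry? With B3LYP-D3(BJ)/def2-SVP as the reference, M06-2X/6-311+G(d,p)//B3LYP-D3(BJ)/def2-SVP gives a barrier, counted from the reactant at its lowest located minimum, that is 2.3 kcal/mol higher, in electronic energy in the gas phase. And in the same terms, with B3LYP-D3(BJ)/def2-SVP as the reference, M06-2X/def2-TZVP//B3LYP-D3(BJ)/def2-SVP gives a barrier, counted from the reactant at its lowest located minimum, that is 3.4 kcal/mol higher, in electronic energy in the gas phase.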